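`C[C:1]1=[N+:9]([CH3:3])[C@@H]1[C-:7]=O`

The bond to be made, C3-C7, and the bond to be broken, C3-N9, are read from the labels of `C[C:1]1=[N+:9]([CH3:3])[C@@H]1[C-:7]=O>>C[C:1]1=[N:9]C1[C:7](=O)[CH3:3]`. The class of this step gathers steps that start from one molecule, drawn from a public data set and recomputed alike, in each of which, as here, a carbon-carbon bond forms and a carbon-nitrogen bond breaks. The class takes in which changing bonds share an atom and leaves out all else in a structure; in size the members go up to 10 non-hydrogen atoms. The reactant is a neutral molecule that carries two opposite formal charges. Its core is a three-membered ring made of C1, N9 and one other carbon, with a double bond between C1 and N9. N9 carries the positive charge and, outside the ring, the methyl group C3. C1 bears a second methyl group. The third ring atom carries one hydrogen and the exocyclic carbon C7, which is doubly bonded to oxygen, has no other substituent and carries the negative charge. N9 and C7 share no bond: the third ring atom stands between them. The methyl group C3 passes across this gap, from N9 to C7, and the molecule remains a single species throughout the drawn change. In the product the formal charges are gone: N9 is a neutral ring nitrogen bonded to ring atoms alone, and C7, now bearing C3, oxygen and the ring carbon, is the carbonyl carbon of an acetyl group. Gas phase, electronic energies, barriers from the minimum at the reactant end of the path; the geometries come from B3LYP-D3(BJ)/def2-SVP. The barrier of this step: 17.2 kcal/mol at B3LYP-D3(BJ)/def2-SVP; 14.7 kcal/mol at ωB97M-V/def2-TZVP; the move, -2.5 kcal/mol. The class's own record, 155 steps computed alike: a median move of +0.3 kcal/mol, eight of ten from -5.1 kcal/mol to +6.3 kcal/mol: this step lies inside that span. A small median move, +0.3 kcal/mol: the allowance is what to mind; the barrier at ωB97M-V/def2-TZVP of a next step computed alike is estimated by its barrier at B3LYP-D3(BJ)/def2-SVP with the class's median added, give or take 6.0 kcal/mol: the sum lay that near in eight of ten or more of the steps counted. If nothing is added, this step's barrier at B3LYP-D3(BJ)/def2-SVP is 2.5 kcal/mol off the one at ωB97M-V/def2-TZVP; once the median is added the distance is 2.8 kcal/mol (the sum: 17.5 kcal/mol): within the allowance; on this step the median added makes the miss larger, not smaller. The 155 steps counted include this step.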